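Question: which bonds change in the rearrangement `C/[CH:7]=[CH:5]/[CH2:1][CH2:8]/[CH:6]=[CH:4]/c1cccnc1>>C[C@@H:7]([CH:5]=[CH2:1])[C@@H:4](c1cccnc1)[CH:6]=[CH2:8]`, and how high is its barrier?

The bond to be made is C7-C4 and the bond to be broken is C1-C8. Along the chain of the reactant, C7 carries the methyl group and is double-bonded to C5; C5 is joined to the methylene carbon C1, C1 to the methylene carbon C8, and C8 to C6; C6 is double-bonded to C4, which carries the pyridine ring. Both double bonds are drawn trans. The ring nitrogen stands two bonds from the ring carbon attached to C4. The chain from C7 to C4 counts six carbons, with a double bond at each end and C1-C8 in the middle: this is a Cope rearrangement. The two ends of the chain, C7 and C4, are the atoms that meet.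

Making C7-C4 draws on the double bonds at both ends: C7-C5 drops to a single bond, and C6-C4 drops to a single bond. Breaking C1-C8 leaves C1 and C8 each with a bond to spare: C5-C1 rises to a double bond, and C8-C6 rises to a double bond. All of this belongs to the same step. The product is an isomer of the reactant with the same count of double bonds, and no hydrogen atom changes its carbon. The pyridine ring keeps all its bonds.

In the product, C7 bears the methyl group, a hydrogen, C4 and the vinyl group made of C5 and C1. C4 bears the pyridine ring, a hydrogen, C7 and the vinyl group made of C6 and C8. Both C7 and C4 are stereocentres as drawn. At the saddle point the six reacting atoms form a ring with a chair shape.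

No structure was relaxed in a solvent: each number there rests on single points at the gas-phase geometries and is set against the gas phase; energies are electronic, at B3LYP-D3(BJ)/def2-SVP, the barrier counted from the minimum at the reactant end of the path; 0.5 kcal/mol or less counts as about the same. The calculation finds a barrier of 33.7 kcal/mol in the gas phase for this step. For acetonitrile, the conductor-like model raises the barrier by 0.3 kcal/mol; SMD raises it by 1.4 kcal/mol: the first counts as about the same as in the gas phase. For toluene, the conductor-like model raises the barrier by 0.2 kcal/mol; SMD raises it by 1.6 kcal/mol: the first counts as about the same as in the gas phase. Acetonitrile and toluene leave the barrier about where the other does, 0.1 kcal/mol apart, both in the conductor-like model. By charge is meant the IAO charge. The labelled atoms are the chain carbons C7, C5, C1, C8, C6 and C4 as drawn: C7-C4 forms, C1-C8 breaks, C5-C1 rises to a double bond, C8-C6 rises to a double bond, C7-C5 drops to a single bond, and C6-C4 drops to a single bond. At the transition state the labelled atoms bear about as much charge, signs aside, as at the reactant end of the path. In every 100 steps computed alike whose labelled atoms bear about as much charge, signs aside, at the transition state, acetonitrile in the conductor-like model lowers the barrier in 51, raises it in 16 and leaves it about the same in 33: this step belongs to the 33 with about the same barrier; in SMD acetonitrile raises this step's barrier.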